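Look at the groups on and next to the reacting atoms in this step: `COC(=O)[c:6]1c(=O)o[cH:3][cH:9][cH:4]1.O=[N+]([O-])[CH:7]=[CH2:1]>>COC(=O)[C@:6]12C(=O)O[C@H:3]([CH:9]=[CH:4]1)[C@@H:7]([N+](=O)[O-])[CH2:1]2`. The step drawn here, read from left to right, is a Diels-Alder reaction of a 2-pyrone with an alkene. The two molecules are the pyrone `COC(=O)[c:6]1[cH:4][cH:9][cH:3]oc1=O` and nitroethene, `[CH2:1]=[CH:7][N+](=O)[O-]`. What does the pyrone carry? Its six-membered ring holds five carbons and one oxygen, and one of those carbons is the lactone carbonyl. C6 stands next to that carbonyl carbon and bears a methyl ester group, with no hydrogen on it. C3 is bonded to the ring oxygen and bears one hydrogen. Between them lie C4 and C9, each with one hydrogen. Written with localised double bonds, the diene has them at C6-C4 and C9-C3. And the alkene? C7 bears the nitro group and one hydrogen, and C1 is a methylene end. Which bonds change? C6-C1 forms, and C3-C7 forms. C6-C4 drops to a single bond, and so does C9-C3. C1-C7 drops to a single bond as well, and C4-C9 rises to a double bond. What is new in the product? It holds a new six-membered carbocycle of C6, C1, C7, C3, C9 and C4, bridged between C6 and C3 by the lactone unit. C6 now bears the ester group, the lactone carbonyl, C4 and C1. C3 bears the lactone oxygen, one hydrogen, C9 and C7, and C7 bears the nitro group, one hydrogen, C3 and C1. Counted from the separated molecules: electronic energies, gas phase, geometries from B3LYP-D3(BJ)/def2-SVP throughout. This step's barrier reads 13.2 kcal/mol at B3LYP-D3(BJ)/def2-SVP and 18.2 kcal/mol at ωB97M-V/def2-TZVP, a move by +5.0 kcal/mol. Eight of ten of the 180 steps of its class computed alike show a move between +3.9 kcal/mol and +6.2 kcal/mol, with a median of +4.7 kcal/mol: this step lies inside that span. In eight of ten or more of these steps the class's median, added to the barrier at B3LYP-D3(BJ)/def2-SVP, gave the barrier at ωB97M-V/def2-TZVP to within 1.5 kcal/mol: on a next step of the class computed alike allow for that much. Two distances for this step: 5.0 kcal/mol between its barriers at B3LYP-D3(BJ)/def2-SVP and at ωB97M-V/def2-TZVP as they stand, 0.3 kcal/mol once the median is added (17.9 kcal/mol): the latter is within the allowance. This step is one of the 180 steps counted.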